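`[BH3-:5][NH3+:8].C[C@H](c1ccc(Br)cc1)[CH:1]=[O:2]>>[BH2:5][NH2:8].C[C@H](c1ccc(Br)cc1)[CH2:1][OH:2]`

`[BH3-:5][NH3+:8].CCO[C@H](C)[CH:1]=[O:2]>>[BH2:5][NH2:8].CCO[C@H](C)[CH2:1][OH:2]`

Taken from left to right as drawn, the one reaction is a transfer of two hydrogens from an amine borane to a carbonyl group and so is the other.

Both reactions have the same amine borane on the left-hand side, with hydrogen H8 on nitrogen N8 and hydrogen H5 on boron B5; N8 carries a positive and B5 a negative formal charge. Its partner in each case is an aldehyde, whose carbon C1 is double-bonded to oxygen O2. The right-hand side of each reaction holds an uncharged molecule in which B5 and N8 each bear two hydrogens, and a primary alcohol in which C1 is a methylene carbon carrying the hydroxyl group. The new bonds on the right-hand side are H8-O2 and H5-C1; H8-N8 and B5-H5 are lost, and C1-O2 drops to a single bond. The one group that is changed stands on the carbon bonded to C1, which also bears a methyl group and a hydrogen. In the 4-bromophenyl member it is the 4-bromophenyl group, attached through a ring carbon; in the ethoxy member it is the ethoxy group, attached through its oxygen. On both sides of each reaction the carbon that carries this group is a direct neighbour of C1, and none of the group's own bonds changes.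

The four numbers rest on the structures optimised at B3LYP-D3(BJ)/def2-SVP; both reaction energies are defined alike: the difference between the separate, relaxed molecules of the two sides, with the left-hand side subtracted; only the level changes; the reaction energies stay electronic and in the gas phase; which member has the lower, that is the more negative, reaction energy is said only for differences above 1.0 kcal/mol.

The reaction energies at B3LYP-D3(BJ)/def2-SVP are -22.6 kcal/mol (the 4-bromophenyl member) and -25.8 kcal/mol (the ethoxy member); the difference comes to 3.2 kcal/mol, and the lower value belongs to the ethoxy member.

Taken at ωB97M-V/def2-TZVP, the reaction energy is -24.3 kcal/mol in the 4-bromophenyl member's case and -27.2 kcal/mol in the ethoxy member's; the two differ by 2.9 kcal/mol, with the ethoxy member the lower.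

Run the ethoxy member's reaction forwards and the 4-bromophenyl member's backwards, on paper: the energy of that exchange is the ethoxy member's reaction energy less the 4-bromophenyl member's.

Putting ωB97M-V/def2-TZVP in place of B3LYP-D3(BJ)/def2-SVP shifts the 4-bromophenyl member's reaction energy by -1.7 kcal/mol and the ethoxy member's by -1.4 kcal/mol; the difference was -3.2 kcal/mol and becomes -2.9 kcal/mol: a change of 0.3 kcal/mol.

From 249 reactions of this class 271 pairs were formed and counted: the median shift of a reaction energy is 1.7 kcal/mol in size, the median change of a difference 0.5 kcal/mol; eight in ten differences change by 1.3 kcal/mol or less; a lower member can be named at B3LYP-D3(BJ)/def2-SVP in 198 pairs: at ωB97M-V/def2-TZVP the same member is lower in 183, the other in none, and the call is too close in 15; that count includes this pair.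

For a pair of the class that was not counted, carry the difference at B3LYP-D3(BJ)/def2-SVP over unchanged; eight times out of ten the difference at ωB97M-V/def2-TZVP lies within 1.3 kcal/mol of that; the ranking is kept in 183 of 198 ranked pairs; the 0.5 kcal/mol of a difference compares with 1.7 kcal/mol for a reaction energy on its own: at least double; whether either level is right in itself, these counts do not say.

Carried over unchanged, this pair's difference would be off by 0.3 kcal/mol, within the 1.3 kcal/mol allowed; the ranking is the same both times: the ethoxy member lies lower at B3LYP-D3(BJ)/def2-SVP and at ωB97M-V/def2-TZVP.

How often such an estimate holds was counted on some computed cases of the class; for further cases it may hold less often.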